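`C/[N:8]=[N+:1](\C)[N-:2]c1ccc(F)cc1.FC(F)(F)[C:9]#[CH:4]>>C[N:8]1[N:1](C)[N:2](c2ccc(F)cc2)[CH:4]=[C:9]1C(F)(F)F`

`C/[N:8]=[N+:1](\C)[N-:2]c1ccc(F)cc1.C[C:9]#[CH:4]>>C[N:8]1[N:1](C)[N:2](c2ccc(F)cc2)[CH:4]=[C:9]1C`

The two reactions drawn here belong to one class: read from left to right, each is a 1,3-dipolar cycloaddition of an azimine to an alkyne.

In both reactions the azimine is the same molecule, built on a chain of three nitrogen atoms: N8, N1 and N2. N8 carries a methyl group and is joined by a double bond to N1. N1, the central atom, carries a second methyl group and a positive formal charge. N2 is joined to N1 by a single bond, has a negative formal charge and carries a para-fluorophenyl group. The partner in each reaction is a terminal alkyne with the triple bond C9-C4, and C4 carries a hydrogen atom. Two bonds form in each reaction, N8-C9 and N2-C4, and no bond breaks. The N8-N1 double bond drops to a single bond, and the C9-C4 triple bond becomes a double bond. The one group that is changed is the substituent on C9: the trifluoromethyl member has a trifluoromethyl group there, and the methyl member has a methyl group. This group sits directly on a reacting atom, the alkyne carbon that takes up the new bond to N8. Each product is a neutral five-membered ring of N8, N1, N2, C4 and C9, with methyl groups on N8 and N1, the para-fluorophenyl group on N2, hydrogen on C4 and the changed group on C9.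

No lower barrier is named where the two lie within 1.0 kcal/mol; the numbers compared are barriers at B3LYP-D3(BJ)/def2-SVP in the gas phase; a barrier means, for both members, the height above the separated molecules; each structure is optimised at B3LYP-D3(BJ)/def2-SVP, and the harmonic frequencies are computed on it at the same level; a free energy here means 298.15 K and an ideal gas at 1 atm for every molecule; the free energy, unlike the electronic energy, counts that two separate molecules give up free motion to reach one saddle point. In electronic energy the barrier is 7.1 kcal/mol for the trifluoromethyl member and 15.1 kcal/mol for the methyl member; the gap is 8.0 kcal/mol, and the lower barrier is the trifluoromethyl member's. In free energy the calculation gives 20.4 kcal/mol for the trifluoromethyl member and 27.9 kcal/mol for the methyl member: the two lie 7.5 kcal/mol apart, and the trifluoromethyl member has the lower barrier. Going from electronic energy to free energy, the barrier of the trifluoromethyl member moves by +13.3 kcal/mol, that of the methyl member by +12.8 kcal/mol; taken as the methyl member's barrier less the trifluoromethyl member's, the gap is +8.0 kcal/mol in electronic energy and +7.5 kcal/mol in free energy, a move of 0.5 kcal/mol. Over 532 counted pairs, made of 359 reactions of this class, by size, the median move is 13.1 kcal/mol for a barrier and 0.5 kcal/mol for a gap, and eight gaps of ten move by 1.0 kcal/mol or less; of the 355 pairs whose gap is called in electronic energy, the order in free energy is the same in 315, the reverse in 1 and too close to call in 39; this pair is one of those counted. With a further pair of the class in view, what the gap is in electronic energy serves as the estimate in free energy, and eight of ten stay within 1.0 kcal/mol of that; a barrier by itself moves by 13.1 kcal/mol in the median, at least twice as far as a gap (0.5 kcal/mol); these numbers are on the change of the kind of energy alone, not on how true the harmonic treatment is. This pair's gap moves by 0.5 kcal/mol, within the allowance of 1.0 kcal/mol; the trifluoromethyl member has the lower barrier in electronic energy and in free energy alike: the order holds.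

How often such an estimate holds was counted on some computed cases of the class; for further cases it may hold less often.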